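`Cl[C:7]1=[CH:4][CH:5]=[CH:1]C1.N#C[C:8]#[C:9]C#N`

Start with the ring of six reacting atoms, C7, C4, C5, C1, C9 and C8, and read the step as drawn: `Cl[C:7]1=[CH:4][CH:5]=[CH:1]C1.N#C[C:8]#[C:9]C#N>>N#C[C:8]1=[C:9](C#N)[C@@H:1]2C[C@@:7]1(Cl)[CH:4]=[CH:5]2`. As drawn, from left to right, this step is a Diels-Alder reaction with an alkyne as the dienophile.

What do you have on the left? Two separate molecules. One is a five-membered carbon ring with C7-C4 and C5-C1 drawn as double bonds, C4-C5 drawn as the single bond between them, and a methylene carbon completing the ring. A chlorine atom sits on C7. The other molecule is built around the triple bond C8-C9, with a cyano group on each of its two carbons.

And on the right? You have one bicyclic molecule: a six-membered ring with the methylene carbon as a bridge across it. Which bonds are new? There are two, C7-C8 and C1-C9, and each joins the two starting molecules. Which bonds are gone? As drawn, no pair of bonded atoms comes apart. The changes lie in the bond orders: C7-C4 drops to a single bond, C5-C1 drops to a single bond, C4-C5 rises to a double bond, and C8-C9 goes from triple to double.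

What sits at the four atoms that gain a new bond? C7 bears the chlorine, C1 bears one hydrogen, and C8 and C9 each bear a cyano group. In the product as drawn, C1 and C7 are both stereocentres.

Geometries, harmonic frequencies and energies are all computed at B3LYP-D3(BJ)/def2-SVP in the gas phase; in this class two molecules become one; the two reaction energies told here are taken between the separate, relaxed molecules of the two sides, as the product side's energy less the reactant side's. A correction of +3.7 kcal/mol leads from this step's reaction energy of -37.8 kcal/mol in electronic energy to -34.1 kcal/mol with zero-point energy. Zero-point energy is what vibrations hold even at absolute zero; two molecules end as one, so free motion has turned into further vibrations, and the product side holds more zero-point energy. Taking every class together, over 22,029 computed steps in which two molecules become one, none larger than 28 non-hydrogen atoms, the median of the corrections is +4.5 kcal/mol and four in five fall between +3.4 kcal/mol and +5.6 kcal/mol; for a step whose class is not counted, that gives: electronic reaction energy plus 4.5 kcal/mol, margin 1.1 kcal/mol. That count is mostly of cycloadditions, though, and a whole class of any kind can lie outside its margin. In this class by itself 121 steps are counted: a median correction of +4.5 kcal/mol, with four in five from +3.7 kcal/mol to +5.2 kcal/mol; the step told here stands at the lower end of that range. The reaction energy with zero-point energy of a further step of this class is estimated by its electronic reaction energy plus 4.5 kcal/mol, the margin being 0.8 kcal/mol (how far that range reaches from its median); such a margin covers the correction alone and says nothing of how accurate either reaction energy is. For this step the count of molecules alone leads to -33.3 kcal/mol, the calculation to -34.1 kcal/mol: a gap of 0.8 kcal/mol, inside the count's margin of 1.1 kcal/mol. With the class known, -37.8 kcal/mol plus 4.5 kcal/mol comes to -33.3 kcal/mol, which leaves 0.8 kcal/mol to the computed -34.1 kcal/mol, inside the class's margin of 0.8 kcal/mol; on this step neither rule is the closer.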